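How high is the barrier of this step, `CC(=O)[N-:7][N+:2](C)=[CH2:9].C1CC1[CH:1]=[CH2:4]>>CC(=O)[N:7]1[N:2](C)[CH2:9][CH2:4][C@@H:1]1C1CC1`, and how far does that number differ from one setting to the next?

Two bonds have to be made, C9-C4 and N7-C1, and nothing has to be broken outright: C9-N2 drops to a single bond, and C4-C1 drops to a single bond. Now let us read the partners one at a time. In `[CH2:9]=[N+:2](C)[N-:7]C(C)=O` three atoms stand in a chain: N7, N2 and C9. N7 carries the formal negative charge and an acetyl group. N2 carries the formal positive charge and a methyl group, and it is double-bonded to C9, a methylene end. So the chain has two open ends, N7 and C9, with N2 between them.

The other partner, `[CH2:4]=[CH:1]C1CC1`, offers one double bond, C4-C1. C4 is a methylene end, and C1 bears a hydrogen and a cyclopropyl ring. That three-membered ring stands unchanged in the product as drawn.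

Which end meets which? The drawn product answers that: C9 is joined to C4, and N7 is joined to C1. The product `CC(=O)[N:7]1[C@@H:1](C2CC2)[CH2:4][CH2:9][N:2]1C` is a five-membered ring with two neighbouring nitrogens. Going round it, the atoms run N7, N2, C9, C4, C1 and back to N7. The formal charges are gone there: N7 keeps its acetyl group, N2 keeps its methyl group, and C1, now a stereocentre, keeps the cyclopropyl ring and its hydrogen. C9 and C4 stand side by side as two methylene groups. The new bonds C9-C4 and N7-C1 arise in the same step, and the saddle point of that step has the exo shape.

Energies are electronic, at B3LYP-D3(BJ)/def2-SVP; the barrier is counted from the complex of the two partners; each number in a solvent rests on single points at the gas-phase geometries and is set against the gas phase; 0.5 kcal/mol or less counts as about the same. This step comes out with a barrier of 7.3 kcal/mol in the gas phase. With the conductor-like model, acetonitrile raises the barrier by 0.1 kcal/mol; toluene raises it by 0.1 kcal/mol: both count as about the same as in the gas phase. With SMD, acetonitrile raises the barrier by 0.1 kcal/mol; toluene raises it by 0.1 kcal/mol: both count as about the same as in the gas phase. For each solvent the two continuum models, the conductor-like one and SMD, give barriers within 0.5 kcal/mol of each other. By charge is meant the IAO charge. The labelled atoms are N7, N2 and C9 of the three-atom chain and C1 and C4 of the vinyl group; at them C9-C4 and N7-C1 form, and C9-N2 and C4-C1 drop to single bonds. The labelled atoms bear 0.22 e less charge, whatever its sign, at the transition state than at the reactant end of the path. Take 100 steps computed alike whose labelled atoms bear over 0.10 e less charge, signs aside, at the transition state: acetonitrile in the conductor-like model lowers the barrier in 31 of them, leaves it about the same in 38 and raises it in 31; this step is among the 38 with about the same barrier; in SMD acetonitrile leaves this step's barrier about the same.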